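Start with the ring of five atoms in which the bonds change, and read it off the reaction as drawn: `C[C:5](C)=[S+:2][O-:4].COc1ccc([C:1]#[CH:3])cc1>>COc1ccc([C:1]2=[CH:3][O:4][S:2][C:5]2(C)C)cc1`. Walk around it with me. C5 carries two methyl groups and is drawn double-bonded to S2, which carries O4, with a formal plus charge on S2 and a formal minus charge on O4. The other partner brings C1, which bears the aromatic ring with its methoxy group, and C3, the terminal carbon with its hydrogen. What must happen? Two bonds form, C5-C1 and O4-C3, and that closes the ring. C5-S2 drops to a single bond. C1-C3 is drawn triple on the left and double on the right, and the formal charges are gone from the product. The step drawn here, read from left to right, is a 1,3-dipolar cycloaddition of a sulfine (a thiocarbonyl oxide) to an alkyne.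

So how high is the barrier of this step? Which kind of energy do you quote, and where do you begin the count? One saddle point can carry several correct numbers, so let us fix a convention: unless something else is named, an energy here is an electronic energy at ωB97M-V/def2-TZVP on geometries from B3LYP-D3(BJ)/def2-SVP in the gas phase, and a barrier is counted from the separated molecules. The calculation gives a barrier in electronic energy above the separated molecules at ωB97M-V/def2-TZVP//B3LYP-D3(BJ)/def2-SVP in the gas phase that comes to 24.6 kcal/mol.

Now go through the kinds of energy, one at a time. What is zero-point energy? It is the vibrational energy that a molecule keeps even in its lowest vibrational state. Include that term and you have a barrier in electronic energy with zero-point energy above the separated molecules at ωB97M-V/def2-TZVP//B3LYP-D3(BJ)/def2-SVP in the gas phase that comes to 25.6 kcal/mol. Enthalpy is the next kind, and there you meet a barrier in enthalpy above the separated molecules at ωB97M-V/def2-TZVP//B3LYP-D3(BJ)/def2-SVP in the gas phase that comes to 25.0 kcal/mol. And free energy? The computed value is a barrier in free energy (harmonic, 1 atm) above the separated molecules at ωB97M-V/def2-TZVP//B3LYP-D3(BJ)/def2-SVP in the gas phase that comes to 38.8 kcal/mol. What about the treatment of low modes? Switch to the Grimme treatment and you arrive at a barrier in free energy (low modes after Grimme, 1 atm) above the separated molecules at ωB97M-V/def2-TZVP//B3LYP-D3(BJ)/def2-SVP in the gas phase that comes to 39.7 kcal/mol. That leaves the standard state. Change it in the harmonic treatment and you find a barrier in free energy (harmonic, 1 M) above the separated molecules at ωB97M-V/def2-TZVP//B3LYP-D3(BJ)/def2-SVP in the gas phase that comes to 36.9 kcal/mol. Change it in the Grimme treatment and you find a barrier in free energy (low modes after Grimme, 1 M) above the separated molecules at ωB97M-V/def2-TZVP//B3LYP-D3(BJ)/def2-SVP in the gas phase that comes to 37.8 kcal/mol.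

From where have we been counting all this time? Every number so far starts from the separated molecules. The two partners also form a complex, and that minimum is a starting point of its own. Move the zero there and you have a barrier in electronic energy above the complex of the two partners at ωB97M-V/def2-TZVP//B3LYP-D3(BJ)/def2-SVP in the gas phase that comes to 31.1 kcal/mol. The same move in the Grimme free energy gives a barrier in free energy (low modes after Grimme, 1 atm) above the complex of the two partners at ωB97M-V/def2-TZVP//B3LYP-D3(BJ)/def2-SVP in the gas phase that comes to 32.9 kcal/mol. How far apart do the two zeros lie on the geometry level? Counted from the complex of the two partners the barrier in electronic energy at B3LYP-D3(BJ)/def2-SVP in the gas phase is 8.8 kcal/mol higher than counted from the separated molecules. The depth of the complex is no sharp number here: in a double-zeta basis close partners borrow each other's basis functions, and that lowers both the complex and the transition state by a few kcal/mol against the separated molecules.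

Where does the step lead? It leads to the closed ring of `COc1ccc(C2=COSC2(C)C)cc1`. The step has a reaction energy in electronic energy between the minima at the two ends of the path at B3LYP-D3(BJ)/def2-SVP in the gas phase that comes to -46.7 kcal/mol. It also has a reaction energy in electronic energy between the minima at the two ends of the path at ωB97M-V/def2-TZVP//B3LYP-D3(BJ)/def2-SVP in the gas phase that comes to -38.5 kcal/mol.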